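The starting molecule `C1COC([C@H:4]([CH:7]=[CH2:8])[O:6][C:9]#[N:3])O1` is an allylic cyanate: a stereogenic carbon carries a vinyl group, a cyanate group bound through oxygen, and a five-membered dioxolane ring. The product `C1COC(/[CH:4]=[CH:7]\[CH2:8][N:3]=[C:9]=[O:6])O1` is an allylic isocyanate whose alkene sits next to the dioxolane ring. In the drawing N3-C8 forms and O6-C4 breaks, and the reacting atoms make up a ring of six atoms at the transition state.

Reactant end of the path, transition state, product end: in that order, the labelled atoms' IAO charges, at B3LYP-D3(BJ)/def2-SVP, in e: N3 -0.32, -0.39, -0.31; C9 0.29, 0.36, 0.50; O6 -0.29, -0.40, -0.38; C4 0.07, 0.01, -0.15; C7 -0.16, -0.18, -0.14; C8 -0.25, -0.14, -0.13. O6 is the cyanate oxygen, placed between the stereogenic carbon C4 and the cyanate carbon C9, and among the labelled atoms O6 has become more negative by 0.11 e on the way to the transition state, more than any other. C8 is the terminal methylene carbon of the vinyl group, the place where the nitrogen N3 arrives, and on the way to the transition state C8 has become more positive by 0.11 e: the largest such shift among the labelled atoms.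

The Wiberg bond orders (IAO basis, at B3LYP-D3(BJ)/def2-SVP) of the bonds that change, again at the reactant end of the path, the transition state and the product end: N3-C8 0.00, 0.19, 0.97; O6-C4 0.84, 0.33, 0.00; C9-O6 1.18, 1.50, 1.85; C4-C7 1.02, 1.37, 1.93; N3-C9 2.74, 2.39, 2.00; C7-C8 1.96, 1.58, 1.01. O6-C4 is the bond from the cyanate oxygen to the allylic carbon, N3-C8 the link between the cyanate nitrogen and the alkene terminus; the calculation finds that among the bonds that form or break the one furthest along at the transition state is O6-C4, which breaks, at 61% of its change in bond order; the one least far along is N3-C8, which forms, at 19%. Over the bonds that form or break (N3-C8 and O6-C4), and not over those that only change their order, the synchronicity at the transition state comes to 0.48; at 1 all of them would have gone through the same share of their change in bond order. The Wiberg orders of an atom's own changing bonds, summed at the reactant end of the path, then at the transition state, then at the product end: O6 (O6-C4 and C9-O6): 2.02, 1.83, 1.85, with a value at the transition state that is neither its lowest nor its highest by as much as 0.10; C8 (N3-C8 and C7-C8): 1.96, 1.77, 1.98, with its lowest value at the transition state. For this shift of the cyanate group from its oxygen end to its nitrogen end across the allyl unit, the computed result is a 19.7 kcal/mol barrier in electronic energy above the reactant at its lowest located minimum at ωB97M-V/def2-TZVP//B3LYP-D3(BJ)/def2-SVP in the gas phase.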